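`C=[CH:8][N:2](N)/[C:7](N)=[N:1]/C`

The reacting atoms N1, C7, N2 and C8 close a ring of four atoms at the transition state. In the reactant `C=[CH:8][N:2](N)/[C:7](N)=[N:1]/C` the central carbon C7 carries three nitrogen atoms: an unlabelled amino group, the imine nitrogen N1 with its methyl group, and the amine nitrogen N2. N2 bears an amino group of its own and the vinyl group, which is attached through C8. In the product `C=[CH:8][N:1](C)/[C:7](N)=[N:2]/N` the vinyl group stands on N1, beside the methyl group, and N2 keeps only its amino group as substituent. The vinyl carbon C8 thus moves from one nitrogen of the C7 unit to the other. The bond C8-N1 forms. The bond N2-C8 breaks. As drawn, N2-C7 rises to a double bond and C7-N1 drops to a single bond, so the double bond at C7 changes sides as the vinyl group does. C7 itself stays bonded to both nitrogen atoms throughout, and C8 keeps its double bond to the terminal methylene carbon.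

Several things are open. Where do C8 and the two nitrogen atoms stand at the start of the stretch in which the bonds change? Where on that stretch does the transition state lie, and what do the two bonds to C8 look like there? Is there a resting point on the way? How high is the barrier?

Two conventions come before the numbers: bond orders are Wiberg bond orders in the IAO basis, and energies are given in electronic energy at B3LYP-D3(BJ)/def2-SVP in the gas phase, unless something else is named, and a barrier is counted from the minimum at the reactant end of the path.

The place to look at the reactant end is C8, which is bonded to N2 and faces N1 across the ring. 1% into the stretch of the path in which the bonds change, the electronic energy at B3LYP-D3(BJ)/def2-SVP in the gas phase stands at 12.6 kcal/mol above the minimum at the reactant end of the path; C8-N1 is 2.57 Å long (bond order 0.02), N2-C8 is 1.43 Å long (1.01).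

The next thing to look at is the top of the path, where C8 sits between the two nitrogen atoms and both distances count. In the calculation, the transition state lies at 53% of the stretch of the path in which the bonds change. 53% into the stretch of the path in which the bonds change, the electronic energy at B3LYP-D3(BJ)/def2-SVP in the gas phase stands at 56.1 kcal/mol above the minimum at the reactant end of the path; C8-N1 is 1.64 Å long (bond order 0.69), N2-C8 is 1.68 Å long (0.66). On the position of this saddle point, judged by how far the bond changes have come, the transition state is central. For the two bonds to C8 compared, at the transition state, N2-C8 is less advanced than C8-N1.

As to a resting point between the two ends, the path runs in one stage.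

What remains is the height of the climb. The path's own level yields a barrier in electronic energy above the minimum at the reactant end of the path at B3LYP-D3(BJ)/def2-SVP in the gas phase that comes to 56.1 kcal/mol. A single-point energy on the same geometries yields a barrier in electronic energy above the minimum at the reactant end of the path at ωB97M-V/def2-TZVP//B3LYP-D3(BJ)/def2-SVP in the gas phase that comes to 54.6 kcal/mol.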